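The question is how far along its path the saddle point of this step lies, and whether the step goes with its class. Read off the drawing of `C[CH2:7][C@H:8](C(F)(F)F)[O:6][CH:5]=[O:9]`, C8 carries a trifluoromethyl group, one hydrogen and the oxygen O6, and it is bonded to C7. C7 carries a methyl group and two hydrogens, one of them H7. O6 is bonded to C5, a formyl carbon that bears one hydrogen and a double bond to O9. The methyl group, C7, C8 and the trifluoromethyl carbon make a chain of four carbons, and the formyl group is attached to that chain through O6 as a formate ester. The whole step as drawn is `C[CH2:7][C@H:8](C(F)(F)F)[O:6][CH:5]=[O:9]>>C/[CH:7]=[CH:8]/C(F)(F)F.[O:6]=[CH:5][OH:9]`. It gives `C/[CH:7]=[CH:8]/C(F)(F)F`, in which the methyl group stays on C7 and the trifluoromethyl group stays on C8, and `O=CO`, which is formic acid. As drawn, from left to right, this step is an ester pyrolysis (syn elimination of an acid from a carboxylic or carbonic ester).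

The account of the step runs through six bonds: two break, one forms and three change their order. H7 passes from C7 to O9: H7-C7 breaks, and H7-O9 forms as a new bond to the oxygen that is doubly bonded to C5 in the reactant. C8-O6 breaks, and that separates the chain of four carbons from the formyl group and its oxygen. C7-C8 rises to a double bond, the double bond of the alkene product. O6-C5 rises to a double bond, and C5-O9 drops to a single bond, so O6 becomes the carbonyl oxygen of the acid and O9 becomes its hydroxyl oxygen, holding the former H7. At the saddle point the reacting atoms form a ring of six atoms: H7, C7, C8, O6, C5 and O9. On the atoms of that ring, the trifluoromethyl group is on C8, the methyl group is on C7 and a hydrogen is on C5, and none of these three attachments is among the bonds that change. C8 keeps its hydrogen and C7 keeps its other hydrogen, and each of the two ends up on the double bond of the alkene.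

Counted from the minimum at the reactant end of the path, the energies are electronic, at B3LYP-D3(BJ)/def2-SVP in the gas phase; how far a bond has come is measured by the share made of its change in Wiberg bond order from end to end of the path. The step has a barrier of 47.8 kcal/mol and a reaction energy of +8.8 kcal/mol. The saddle point has H7-O9 at 1.30 Å (bond order 0.37), H7-C7 at 1.32 Å (bond order 0.44) and C8-O6 at 1.98 Å (bond order 0.37). On the mean the three forming and breaking bonds have come 53% of their way at the saddle point; the 208 steps of its class computed alike show a median of 53%, eight of ten between 50% and 55%: this step lies inside that span. These steps split at their median reaction energy, +8.8 kcal/mol: the less uphill half has its saddle points at a median of 52%, the other half at 53%: within a point of each other: in this class the two halves do not part; this step is of the less uphill half. The 154 classes computed alike, cut in three by their median reaction energies: in the most downhill third (-108.0 kcal/mol to -35.0 kcal/mol) the classes' saddle points lie at a median of 26%, in the middle third at 39%, in the third at the uphill end (-10.0 kcal/mol to +38.3 kcal/mol) at 51%; this step's class, at +8.8 kcal/mol, is of the last third; for related steps textbooks know this direction, the more downhill the earlier the saddle point, as the Hammond postulate. A next step of this step's class has 3 points to allow for around the class's median: eight of ten or more of its steps keep within that.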